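`Fc1ccc([N:5]=[N+:7]=[N-:1])cc1.O=[N+]([O-])[CH:6]=[CH2:4]`

Both reactions start from the same azide, `[N-:1]=[N+:7]=[N:5]c1ccc(F)cc1`, with the fluorophenyl group on N5, and both partners are alkenes with a plain methylene end, C4. The nitro reaction runs `Fc1ccc([N:5]=[N+:7]=[N-:1])cc1.O=[N+]([O-])[CH:6]=[CH2:4]>>O=[N+]([O-])[C@@H:6]1[N:1]=[N:7][N:5](c2ccc(F)cc2)[CH2:4]1`, and the cyanomethyl reaction runs `Fc1ccc([N:5]=[N+:7]=[N-:1])cc1.N#CC[CH:6]=[CH2:4]>>N#CC[C@H:6]1[N:1]=[N:7][N:5](c2ccc(F)cc2)[CH2:4]1`. Two bonds form in each, N5-C4 and N1-C6, and they close a ring of five atoms, three nitrogens and two carbons.

One thing differs: the group on C6. The partner is `[CH2:4]=[CH:6][N+](=O)[O-]` with its nitro group in one reaction and `[CH2:4]=[CH:6]CC#N` with its cyanomethyl group in the other. C6 takes on a new bond, N1-C6, so the varied group sits right on a reacting atom, and C4, at the other end of the double bond, is its neighbour. As a chemist planning the work, I have three questions. How high is the barrier with each partner? What happens at the transition state to the bond at the carbon carrying the group? And what happens to N5-C4, one atom away from that group?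

A word on the energies: unless the sentence names something else, read every energy as electronic energy at ωB97M-V/def2-TZVP on geometries from B3LYP-D3(BJ)/def2-SVP in the gas phase and every barrier as measured from the separated molecules. On the barrier itself, going from the nitro member to the cyanomethyl member raises the barrier in electronic energy above the separated molecules at ωB97M-V/def2-TZVP//B3LYP-D3(BJ)/def2-SVP in the gas phase by 3.0 kcal/mol, from 14.8 kcal/mol to 17.8 kcal/mol.

Now the transition states. Start at the changed carbon, with N1-C6: in the calculation, N1-C6 at the transition state of the cyanomethyl member, 2.13 Å, is shorter than that bond at the transition state of the nitro member, 2.20 Å. Then the bond at the methylene end: N5-C4 at the transition state of the cyanomethyl member, 2.13 Å, is longer than that bond at the transition state of the nitro member, 2.01 Å. Inside the nitro member, N1-C6 at the transition state of the nitro member, 2.20 Å, is longer than N5-C4, 2.01 Å. Inside the cyanomethyl member, N5-C4 at the transition state of the cyanomethyl member, 2.13 Å, and N1-C6, 2.13 Å, are about the same.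

How far have the new bonds come? For this question, by bond order is meant the Wiberg bond order in the IAO basis, at B3LYP-D3(BJ)/def2-SVP. On that measure, the mean share of their change in bond order that the two forming bonds have made at the transition state of the nitro member, 37%, and that at the transition state of the cyanomethyl member, 36%, are about the same, and the transition state is early in both members. How evenly do the two bonds change? The synchronicity at the transition state of the cyanomethyl member, 0.97, is larger than that at the transition state of the nitro member, 0.86. Each step ends at the ring product, and as computed, the reaction energy in electronic energy between the separate, relaxed molecules of the two sides at ωB97M-V/def2-TZVP//B3LYP-D3(BJ)/def2-SVP in the gas phase for the nitro member, -28.9 kcal/mol, is higher than that for the cyanomethyl member, -31.0 kcal/mol.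

And the barrier alongside the N1-C6 distance at the transition state?

In this pair the lower barrier in electronic energy above the separated molecules at ωB97M-V/def2-TZVP//B3LYP-D3(BJ)/def2-SVP in the gas phase goes with the longer N1-C6 distance at the transition state.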